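In `N/[CH:3]=[CH:6]\C[C:2](=O)[C:1](=O)O>>N[CH:3]([C:1](=O)O)[CH:6]1C[C:2]1=O`, the bonds C1-C3 and C2-C6 have to be made and the bond C1-C2 has to be broken. By its class are meant the steps of two public data sets, computed anew, that share its pattern of bonds formed, broken and changed in order between the same elements. C3-C6 drops to a single bond in the same step. The reactant is an open chain of five carbon atoms with an amino group at one end and a carboxylic acid group at the other. C3 carries the amino group and one hydrogen, and a double bond joins it to C6, which also carries one hydrogen. The amino group and the methylene carbon on C6 stand cis across that double bond as drawn. The methylene carbon links C6 to C2, a ketone carbon, and C2 is bonded directly to C1, the carbon of the carboxylic acid group. The reactant is therefore an alpha-keto acid with an enamine unit at the other end of the chain. The methylene carbon takes part in none of the bond changes, and each hydrogen stays on the atom that carries it in the reactant. The product is an isomer of the reactant and contains a new three-membered ring, a cyclopropanone made up of C2, C6 and the methylene carbon. In that ring C2 keeps its ketone oxygen, and C6 bears one hydrogen and the side chain through C3. C3 now bears the amino group, one hydrogen and the carboxylic acid group through C1. At the saddle point, C1, C2, C3 and C6 form a ring of four atoms. On geometries from B3LYP-D3(BJ)/def2-SVP throughout: electronic energies in the gas phase, with barriers from the minimum at the reactant end of the path. Between B3LYP/def2-SVP and B3LYP-D3(BJ)/def2-SVP this step's barrier moves by -0.8 kcal/mol: from 78.2 kcal/mol to 77.4 kcal/mol. The class's own record, 256 steps computed alike: a median move of -0.5 kcal/mol, eight of ten from -1.8 kcal/mol to +0.2 kcal/mol: this step lies inside that span. The class's median move, -0.5 kcal/mol, is small: what counts on a next step of this class computed alike is the allowance: the barrier at B3LYP/def2-SVP with the median added came within 1.3 kcal/mol of the barrier at B3LYP-D3(BJ)/def2-SVP in eight of ten or more of these steps. For this step too the sum came within the allowance: 77.7 kcal/mol, 0.3 kcal/mol from its barrier at B3LYP-D3(BJ)/def2-SVP; taken as it is, the barrier at B3LYP/def2-SVP misses that at B3LYP-D3(BJ)/def2-SVP by 0.8 kcal/mol; this step is one of the 256 steps counted.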